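Exam question: follow the step `C/[N+:7]([CH2-:3])=[CH:5]/[C:9](C)=O.CNC(=O)[CH:1]=[CH2:4]>>CNC(=O)[C@H:1]1[C@H:5]([C:9](C)=O)[N:7](C)[CH2:3][CH2:4]1` from its reactant end to its product end, and state which bonds change, where the transition state lies and in what order the new bonds appear.

As drawn, from left to right, this step is a 1,3-dipolar cycloaddition of an azomethine ylide to an alkene.

The answer starts at the reactant end of the path, with the two partners as drawn. In the azomethine ylide, N7 is the middle atom. It carries a methyl group and a formal positive charge. It is joined by a single bond to C3, a methylene end with a formal negative charge, and by a double bond to C5. C5 bears one hydrogen and the acetyl group, attached through its carbonyl carbon C9. In the alkene, C1 and C4 are joined by a double bond. C1 bears one hydrogen and the methylcarbamoyl group, and C4 is a terminal methylene carbon.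

The drawn product holds a five-membered ring with one nitrogen atom in it. Going round this ring one meets N7, C3, C4, C1 and C5, and then N7 again. C5 keeps the acetyl group, C1 keeps the methylcarbamoyl group and N7 keeps its methyl group. The formal charges of the ylide are gone in the drawn product. Two bonds form: C5-C1 and C3-C4. C1-C4 drops to a single bond, and so does C5-N7. The transition state of this path has the endo shape, with the methylcarbamoyl group as the reference group on the alkene.

Two conventions are needed to follow the path. Unless something else is named, barriers are counted from the complex of the two partners and given in electronic energy, in the gas phase, at B3LYP-D3(BJ)/def2-SVP. Bond orders are Wiberg bond orders in the IAO basis.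

The atoms to watch are the pairs C5 and C1, and C3 and C4. 3% of the way along the stretch of the path in which the bonds change, the electronic energy at B3LYP-D3(BJ)/def2-SVP in the gas phase lies 1.5 kcal/mol above the complex of the two partners; C5-C1 measures 2.83 Å (bond order 0.06), C3-C4 measures 2.63 Å (0.11).

Where does the transition state lie on this stretch? 30% of the stretch of the path in which the bonds change lies before the transition state. The calculation gives a barrier of 4.2 kcal/mol at B3LYP-D3(BJ)/def2-SVP in the gas phase, in electronic energy, above the complex of the two partners. Beside it stands a barrier of 7.1 kcal/mol at ωB97M-V/def2-TZVP//B3LYP-D3(BJ)/def2-SVP in the gas phase, in electronic energy, above the complex of the two partners.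

How far have the bond changes come at the transition state? Judged by how far the bond changes have come at the transition state, 25% on average (under 40% early, over 60% late), the transition state is early; the per cent of the stretch says where it lies on the way, which is another measure. Which of the two new bonds has come further there? C3-C4 is further along than C5-C1 at the transition state.

Do the two new bonds change together or one after the other? Along the path C3-C4 changes before C5-C1. C3-C4 reaches half of its change at 38% of the stretch of the path in which the bonds change, and C5-C1 reaches half of its change at 69% of that stretch. The path runs in one stage.

C5-C1 and C3-C4 are the bonds to read once more. 76% of the way along the stretch of the path in which the bonds change, the electronic energy at B3LYP-D3(BJ)/def2-SVP in the gas phase lies 14.9 kcal/mol below the complex of the two partners; C5-C1 measures 2.12 Å (bond order 0.54), C3-C4 measures 1.59 Å (0.94). From the point at 76% of that stretch the energy has 19.4 kcal/mol yet to fall to the minimum at the product end of the path. The calculation puts the whole step at a reaction energy of -34.3 kcal/mol at B3LYP-D3(BJ)/def2-SVP in the gas phase, in electronic energy, between the minima at the two ends of the path. For steps of this kind the more reliable ωB97M-V/def2-TZVP puts the reaction energy about 9 kcal/mol lower than B3LYP-D3(BJ)/def2-SVP does, which would make it about -43 kcal/mol for this step.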